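I look at the groups on the reacting atoms in `C[C:4]1=[N+:1]([O-:2])CCC1.C[C:8]([N+](=O)[O-])=[CH2:5]>>C[C@:4]12CCC[N:1]1[O:2][C@:8](C)([N+](=O)[O-])[CH2:5]2`. C4 carries a methyl group and sits in a five-membered ring with N1. N1 bears a formal positive charge, and O2 on it bears a formal negative charge. On the other partner, C8 carries a methyl group and the nitro group. C5 is a bare methylene end, double-bonded to C8.

As drawn, from left to right, this step is a 1,3-dipolar cycloaddition of a nitrone to an alkene.

I commit to the bond changes as drawn. C4-C5 forms and O2-C8 forms. C4-N1 drops to a single bond, and C5-C8 drops to a single bond. The reacting atoms make a ring of five atoms at the transition state, on the exo path.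

What could be guessed from the drawing alone? The forecaster reasoned that two new quaternary centres would raise the barrier. It expected the loss of nitrone conjugation to reduce the energy released. The forecaster concluded that the step should still run downhill.

Now I need energies, and I fix my terms: unless something else is named, an energy here is an electronic energy at ωB97M-V/def2-TZVP on geometries from B3LYP-D3(BJ)/def2-SVP in the gas phase and a barrier is counted from the separated molecules. How high is the saddle point? The calculation gives a 10.7 kcal/mol barrier at ωB97M-V/def2-TZVP//B3LYP-D3(BJ)/def2-SVP in the gas phase, in electronic energy, above the separated molecules. The blind forecast of 15.0 kcal/mol for the barrier in electronic energy above the separated molecules at ωB97M-V/def2-TZVP//B3LYP-D3(BJ)/def2-SVP in the gas phase turned out 4.3 kcal/mol too high.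

That number is one kind of energy, and I move to the next kind. With the vibrational ground state counted, I write down a 12.4 kcal/mol barrier at ωB97M-V/def2-TZVP//B3LYP-D3(BJ)/def2-SVP in the gas phase, in electronic energy with zero-point energy, above the separated molecules. Next in line is an 11.5 kcal/mol barrier at ωB97M-V/def2-TZVP//B3LYP-D3(BJ)/def2-SVP in the gas phase, in enthalpy, above the separated molecules.

Then comes the quantity on which a rate depends: the cost of reaching the saddle point with all thermal motion counted.

I take the harmonic treatment first and note a 26.7 kcal/mol barrier at ωB97M-V/def2-TZVP//B3LYP-D3(BJ)/def2-SVP in the gas phase, in free energy (harmonic, 1 atm), above the separated molecules. Treating the low modes separately, I note a 26.7 kcal/mol barrier at ωB97M-V/def2-TZVP//B3LYP-D3(BJ)/def2-SVP in the gas phase, in free energy (low modes after Grimme, 1 atm), above the separated molecules. Changing the standard state brings me to a 24.8 kcal/mol barrier at ωB97M-V/def2-TZVP//B3LYP-D3(BJ)/def2-SVP in the gas phase, in free energy (harmonic, 1 M), above the separated molecules. The low-mode treatment on that standard state stands at a 24.8 kcal/mol barrier at ωB97M-V/def2-TZVP//B3LYP-D3(BJ)/def2-SVP in the gas phase, in free energy (low modes after Grimme, 1 M), above the separated molecules.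

Now I hold the structures still and change only the level. Keeping the structures of the saddle point and of the minima on both sides as B3LYP-D3(BJ)/def2-SVP gave them, the barrier in electronic energy above the separated molecules in the gas phase is 4.0 kcal/mol at B3LYP-D3(BJ)/def2-SVP, 8.7 kcal/mol at M06-2X/6-311+G(d,p), 8.6 kcal/mol at PBE0-D3(BJ)/def2-TZVP, 9.7 kcal/mol at ωB97X-D/6-311+G(d,p) and 10.7 kcal/mol at ωB97M-V/def2-TZVP. I take the shifts one at a time. Set against B3LYP-D3(BJ)/def2-SVP, M06-2X/6-311+G(d,p)//B3LYP-D3(BJ)/def2-SVP raises the barrier, counted from the separated molecules, by 4.7 kcal/mol; both barriers are in electronic energy in the gas phase. Next, set against B3LYP-D3(BJ)/def2-SVP, PBE0-D3(BJ)/def2-TZVP//B3LYP-D3(BJ)/def2-SVP raises the barrier, counted from the separated molecules, by 4.6 kcal/mol; both barriers are in electronic energy in the gas phase. Then, set against B3LYP-D3(BJ)/def2-SVP, ωB97X-D/6-311+G(d,p)//B3LYP-D3(BJ)/def2-SVP raises the barrier, counted from the separated molecules, by 5.7 kcal/mol; both barriers are in electronic energy in the gas phase.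

Where does the step lead? The path ends with a reaction energy of -24.5 kcal/mol at ωB97M-V/def2-TZVP//B3LYP-D3(BJ)/def2-SVP in the gas phase, in electronic energy, between the minima at the two ends of the path. I also note a reaction energy of -16.0 kcal/mol at B3LYP-D3(BJ)/def2-SVP in the gas phase, in electronic energy, between the minima at the two ends of the path. The two sides show a reaction energy of -35.2 kcal/mol at ωB97M-V/def2-TZVP//B3LYP-D3(BJ)/def2-SVP in the gas phase, in electronic energy, between the separate, relaxed molecules of the two sides. The blind forecast of -22.0 kcal/mol for the reaction energy in electronic energy between the separate, relaxed molecules of the two sides at ωB97M-V/def2-TZVP//B3LYP-D3(BJ)/def2-SVP in the gas phase turned out 13.2 kcal/mol too high.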